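Student: If I quote a barrier for this rearrangement, how does the number depend on the level it is quoted at?

Tutor: Let us begin with the step itself, read from the structures. The starting material is `C/[CH:4]=[CH:1]\N=[C:7](\N)[N:9](C)C`. C4 and C1 are the two ends of a carbon-carbon double bond; C4 carries a methyl group, and C1 is bonded to a nitrogen that is itself doubly bonded to C7. On C7 sit an amino group and the dimethylamino nitrogen N9. The product is `C[CH:4]([CH:1]1N=[C:7]1N)[N:9](C)C`. Compare the two drawings bond by bond. C7-C1 forms, and with the nitrogen that already links these two carbons a three-membered ring closes. N9-C7 breaks and N9-C4 forms, so the dimethylamino group leaves C7 and ends up on C4, next to the methyl group. C1-C4 drops to a single bond. At the saddle point the reacting atoms C1, C4, N9 and C7 form a ring of four atoms.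

The saddle point and the minima on either side of it were optimised at B3LYP-D3(BJ)/def2-SVP in the gas phase; the other levels are single points on those structures. Two things are open now. How high is the barrier at each of the three levels? And by how much does each of the other two levels differ from the one that gave the geometries?

One convention has to be fixed before any energy appears: unless something else is named, an energy here is an electronic energy at B3LYP-D3(BJ)/def2-SVP in the gas phase, and a barrier is counted from the minimum at the reactant end of the path.

Now the barriers. In the calculation, keeping the structures of the saddle point and of the minima on both sides as B3LYP-D3(BJ)/def2-SVP gave them, the barrier in electronic energy above the minimum at the reactant end of the path in the gas phase is 90.8 kcal/mol at B3LYP-D3(BJ)/def2-SVP, 91.3 kcal/mol at B3LYP/def2-SVP and 89.0 kcal/mol at M06-2X/def2-TZVP.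

The reaction energies deserve a paragraph of their own. At the geometry's own level the step has a reaction energy of 32.0 kcal/mol in electronic energy between the minima at the two ends of the path at B3LYP-D3(BJ)/def2-SVP in the gas phase. The computed value at the next level is a reaction energy of 31.4 kcal/mol in electronic energy between the minima at the two ends of the path at B3LYP/def2-SVP//B3LYP-D3(BJ)/def2-SVP in the gas phase. The third level yields a reaction energy of 27.8 kcal/mol in electronic energy between the minima at the two ends of the path at M06-2X/def2-TZVP//B3LYP-D3(BJ)/def2-SVP in the gas phase.

That leaves your actual question, the shifts of the barrier, taken in the same order of levels. For the one that shares its basis set with the geometry's own level, set against B3LYP-D3(BJ)/def2-SVP, B3LYP/def2-SVP//B3LYP-D3(BJ)/def2-SVP moves the barrier, counted from the minimum at the reactant end of the path, by 0.5 kcal/mol, which counts as about the same, both in electronic energy in the gas phase. For the remaining one, set against B3LYP-D3(BJ)/def2-SVP, M06-2X/def2-TZVP//B3LYP-D3(BJ)/def2-SVP lowers the barrier, counted from the minimum at the reactant end of the path, by 1.8 kcal/mol, both in electronic energy in the gas phase.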